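The bonds to be made and broken are read off `c1ccc(C[C@@H:1]2[CH:3]=[N:9][CH2:2]2)cc1>>c1ccc(C/[CH:1]=[CH:3]/[N:9]=[CH2:2])cc1`. One bond, C1-C2, breaks. No bond forms between atoms that were unbonded. The remaining changes lie in bonds present on both sides: C1-C3 rises to a double bond, N9-C2 rises to a double bond, and C3-N9 drops to a single bond. No hydrogen moves, and neither side carries a formal charge.

What, then, is the molecule on the left? The reactant `[CH:3]1=[N:9][CH2:2][C@@H:1]1Cc1ccccc1` holds a four-membered ring of three carbons and one nitrogen, with one double bond in that ring. Going round it, C1 is bonded to C3, C3 to N9 by the double bond, N9 to C2, and C2 back to C1.

What is the molecule on the right? The product `[CH2:2]=[N:9]/[CH:3]=[CH:1]/Cc1ccccc1` is an isomer of the reactant, and the nitrogen ring is gone. Its only ring is the phenyl ring. An open chain runs from C1 through C3 and N9 to C2, with double bonds at C1-C3 and N9-C2 and a single bond at C3-N9 between them.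

As drawn, from left to right, this step is a four-electron ring opening of a 1-azetine.

What does each reacting atom bear? C1 carries one hydrogen and a benzyl group, and it is the one ring carbon with a substituent other than hydrogen. The phenyl ring stands one methylene away from C1, so it sits on no reacting atom itself. C3 carries one hydrogen. N9 carries no hydrogen and no substituent. C2 carries two hydrogens.

What becomes of these atoms in the product? C1 is a stereocentre in the reactant, drawn with one defined configuration, and in the product it is a doubly bonded carbon with its hydrogen and its benzyl group. The double bond at C1-C3 is drawn trans, with the benzyl group on C1 and N9 on C3 across it. C2 ends up as a methylene end, doubly bonded to N9 and to nothing else.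

A bond's progress is the share made of its change in Wiberg bond order from end to end of the path; the energies, electronic, in the gas phase, at B3LYP-D3(BJ)/def2-SVP, count from the minimum at the reactant end of the path. The step has a barrier of 33.3 kcal/mol and a reaction energy of -6.9 kcal/mol. At the saddle point C1-C2 measures 2.12 Å (bond order 0.59).

43%: so far the breaking bond has come at the saddle point; over 284 steps of the class, computed alike, the median is 46%, and the middle eight tenths run from 44% to 50%: this step lies at the lower edge of that span, within a point of its end. These steps split at their median reaction energy, -6.2 kcal/mol: the more downhill half has its saddle points at a median of 45%, the other half at 47%: in this class the bonds have come less far at the saddle points of the more downhill steps; this step is of the more downhill half. Three classes computed alike, in the order of their median reaction energies, each with that median and with the median of how far the bonds have come at its saddle points: a 1,3-dipolar cycloaddition of an azomethine ylide to an alkene, 258 steps: -43.0 kcal/mol, 27%; a six-electron ring closure of a dienylketene to a cyclohexa-2,4-dienone, 94 steps: -28.2 kcal/mol, 28%; this step's class, 284 steps: -6.2 kcal/mol, 46%. In this step's class the bonds have come within 4 points of the class's median in eight of ten or more of the steps: so much to allow for on a next step of the class; less far the more downhill that next step is.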